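`COc1ccccc1[C:3]1=[CH:1][CH2:6][O:5][S@@:7](=O)[CH2:8]1>>COc1ccccc1[C:3]([CH:1]=[CH2:6])=[CH2:8].O=[S:7]=[O:5]`

`O=[S@@:7]1[CH2:8][CH:3]=[CH:1][CH2:6][O:5]1>>O=[S:7]=[O:5].[CH2:8]=[CH:3][CH:1]=[CH2:6]`

One class holds both reactions shown: taken from left to right as drawn, either one is a retro-hetero-Diels-Alder loss of sulfur dioxide from a sultine to a diene.

In both the 2-methoxyphenyl member and the hydrogen member, the left-hand side is one six-membered ring whose atoms run C3, C1, C6, O5, S7, C8, with a double bond between C3 and C1 and an oxygen outside the ring on S7. The right-hand side of each reaction holds two separate molecules: an open-chain diene and sulfur dioxide. The bond changes are the same in both members. C8-S7 and C6-O5 break, which opens the ring in two places and leaves S7 bonded only to its two oxygen atoms. C8-C3 and C1-C6 each rise to a double bond, and O5-S7 rises to a double bond; C3-C1 drops to a single bond. The diene chain runs C8, C3, C1, C6. The one changed group stands on C3: the 2-methoxyphenyl member carries a 2-methoxyphenyl group there, and the hydrogen member carries a hydrogen atom. C3 is itself an atom whose bonds change, and it is bonded to C8 and C1. On the left-hand side, the group sits on this ring atom; on the right-hand side, it sits on the same atom, now an inner carbon of the diene. In the 2-methoxyphenyl group, the methoxy group is attached to the benzene ring carbon adjacent to the one bonded to C3.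

Lower means more negative or less positive, and a lower member is named only where the two differ by more than 1.0 kcal/mol; the four reaction energies are electronic energies, computed at B3LYP-D3(BJ)/def2-SVP; the four numbers rest on the structures optimised in the gas phase; for both members the reaction energy is taken between the separate, relaxed molecules of the two sides, right-hand side less left-hand side.

For the reaction energy in the gas phase the calculation returns 17.7 kcal/mol for the 2-methoxyphenyl member and 14.4 kcal/mol for the hydrogen member; the two differ by 3.3 kcal/mol, with the hydrogen member the lower.

Taken in a conductor-like polarizable continuum model of acetonitrile, the reaction energy is 18.1 kcal/mol in the 2-methoxyphenyl member's case and 15.5 kcal/mol in the hydrogen member's: a difference of 2.6 kcal/mol, and the hydrogen member lies lower.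

Subtracting the 2-methoxyphenyl member's reaction energy from the hydrogen member's gives the energy of a formal exchange: the hydrogen member's reaction forwards, the 2-methoxyphenyl member's backwards.

The 2-methoxyphenyl member's reaction energy shifts by +0.4 kcal/mol between the gas phase and the conductor-like model of acetonitrile; the hydrogen member's shifts by +1.1 kcal/mol: the difference goes from -3.3 kcal/mol to -2.6 kcal/mol, a change of 0.7 kcal/mol.

For this class the count runs over 306 pairs, which draw on 266 reactions: a reaction energy shifts by 0.6 kcal/mol in the median, a difference by 0.3 kcal/mol (sizes only); eight in ten differences change by 0.7 kcal/mol at most; for the 159 pairs that can be ranked in the gas phase, the ranking in the conductor-like model of acetonitrile is the same in 140, reversed in none and too close to call in 19; the pairs counted for the class include this pair.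

In the case of one more pair from this class, no correction is applied: the difference in the gas phase is taken over in the conductor-like model of acetonitrile, and eight times out of ten that misses by 0.7 kcal/mol or less; of the 159 ranked pairs the ranking survives in 140; one reaction energy alone shifts by 0.6 kcal/mol in the median, at least double the 0.3 kcal/mol of a difference; agreement between the two settings is counted; the accuracy of the continuum model is a separate matter.

This pair: a change of 0.7 kcal/mol in the difference, within the 0.7 kcal/mol that covers eight pairs in ten; the hydrogen member stays the lower member, in the gas phase and in the conductor-like model of acetonitrile.

How often such an estimate holds was counted on some computed cases of the class; for further cases it may hold less often.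

A basis as small as def2-SVP describes oxidised sulfur poorly. On the same geometries the more reliable ωB97M-V/def2-TZVP gives gas-phase reaction energies of +11.1 kcal/mol for the 2-methoxyphenyl member and +8.8 kcal/mol for the hydrogen member.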